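`CN(C)[C:2](=[CH2:9])[CH2:4][Se@:1](C)=[O:5]`

A ring of five atoms is where the bonds change: Se1, C4, C2, C9 and O5, in that order round the ring. The reaction as drawn is `CN(C)[C:2](=[CH2:9])[CH2:4][Se@:1](C)=[O:5]>>CN(C)[C:2]([CH2:9][O:5][Se:1]C)=[CH2:4]`. The starting molecule is a selenoxide. Se1 bears a methyl group, is double-bonded to O5, and is joined to the methylene carbon C4. C4 is attached to C2, the middle carbon of a three-carbon allyl chain, and C2 is double-bonded to the methylene end C9. A dimethylamino group sits on C2, one of the ring atoms. In the reaction the C9-O5 bond forms and the C4-Se1 bond breaks. C2-C4 rises to a double bond, while C9-C2 and Se1-O5 each drop to a single bond. What is new in the product is the link from C9 through O5 to Se1, with C4 now the methylene end of the double bond at C2.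

Of this reaction's class 33 reactions are computed by us and summarised on a card (the numbers of one class's reactions, counted together); each is, as drawn, a [2,3]-sigmatropic rearrangement of an allylic sulfoxide or selenoxide (the Mislow-Evans type); without exception they start from allyl methyl selenoxide, or an allyl methyl selenoxide with a group on the middle carbon or an (E) group on the far end carbon of the allyl part. The level is ωB97M-V/def2-TZVP//B3LYP-D3(BJ)/def2-SVP in the gas phase, the energies are electronic, and a barrier counts from the minimum at the reactant end of the path. From 14.9 kcal/mol to 19.0 kcal/mol run the middle eight tenths of the card's barriers; the median of all is 16.5 kcal/mol. The card's test on itself: each member is left out in turn and given the median of the others; the mean absolute error is 1.3 kcal/mol, and 82% of the estimates lie within two kcal/mol. Estimated from the other members alone, this reaction's barrier is 16.5 kcal/mol. Computed, this reaction's barrier comes to 19.3 kcal/mol. Among the card's barriers this one lies over the upper end of the span that holds eight of ten. The estimate is 2.8 kcal/mol too low; this miss is larger than the card's mean error, 1.3 kcal/mol. At the saddle point, C9-O5 spans 2.06 Å to 2.15 Å over the card's middle eight tenths, is estimated at 2.12 Å and calculated at 2.09 Å; C4-Se1 spans 2.42 Å to 2.60 Å over the card's middle eight tenths, is estimated at 2.50 Å and calculated at 2.58 Å.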